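`[cH:5]1[cH:4][n:9][n:6][cH:2][n:1]1.C[C:11](CO)=[CH2:7]>>C[C@@:11]1(CO)[C@H:4]2[CH:5]=[N:1][C@H:2]([N:6]=[N:9]2)[CH2:7]1`

`[cH:5]1[cH:4][n:9][n:6][cH:2][n:1]1.CC(=O)[C:11](C)=[CH2:7]>>CC(=O)[C@@:11]1(C)[C@@H:4]2[CH:5]=[N:1][C@@H:2]([N:6]=[N:9]2)[CH2:7]1`

The two reactions shown share their class: either one, taken from left to right as drawn, is a Diels-Alder reaction of an azine with an alkene or allene.

The single change between the two structures is the group on C11: a hydroxymethyl group in the hydroxymethyl member, an acetyl group in the acetyl member. On the left-hand side of each reaction stand two molecules. One is a six-membered ring whose atoms run C5, C4, N9, N6, C2, N1, the same ring in both members. The other is an alkene in which the methylene carbon C7 is doubly bonded to C11, and C11 also bears a methyl group and the varied group. On the right-hand side stands one bicyclic molecule: its bridgehead carbons, C4 and C2, are linked by three two-atom bridges, made up of C5 and N1, N9 and N6, and C11 and C7. In both members two new bonds form, C4-C11 and C2-C7, and no connection between two atoms is lost. C11-C7 drops to a single bond, as do C5-C4, C4-N9, N6-C2 and C2-N1. N9-N6 and C5-N1 rise to double bonds. The varied group is attached directly to C11, an atom whose bonds change: on the left-hand side C11 is a carbon of the double bond, on the right-hand side a ring carbon bonded to C4 and C7.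

The four reaction energies are electronic energies, computed for the gas phase; either member's reaction energy is a difference between the separate, relaxed molecules of the two sides: right-hand side less left-hand side; the four numbers rest on the structures optimised at B3LYP-D3(BJ)/def2-SVP; a difference of 1.0 kcal/mol or less is too close to call; above that, the lower reaction energy is the more negative or less positive one.

For the reaction energy at M06-2X/def2-TZVP the calculation returns -16.5 kcal/mol for the hydroxymethyl member and -13.1 kcal/mol for the acetyl member, so that the hydroxymethyl member lies 3.4 kcal/mol lower.

At ωB97M-V/def2-TZVP the reaction energy of the hydroxymethyl member is -19.4 kcal/mol and that of the acetyl member -16.2 kcal/mol, so that the hydroxymethyl member lies 3.2 kcal/mol lower.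

On paper, the acetyl member's reaction forwards and the hydroxymethyl member's backwards add up to an exchange, whose energy is the acetyl member's reaction energy less the hydroxymethyl member's.

As the level changes, the hydroxymethyl member's reaction energy shifts by -2.9 kcal/mol, the acetyl member's by -3.1 kcal/mol; the difference between the two changes by 0.2 kcal/mol, from +3.4 kcal/mol to +3.2 kcal/mol.

From 277 reactions of this class 319 pairs were formed and counted: this change of level shifts a reaction energy by 2.9 kcal/mol and the difference within a pair by 0.3 kcal/mol, median sizes; in eight pairs out of ten the difference changes by at most 0.7 kcal/mol; for the 234 pairs that can be ranked at M06-2X/def2-TZVP, the ranking at ωB97M-V/def2-TZVP is the same in 206, reversed in none and too close to call in 28; this pair is one of the pairs counted for the class.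

Given a further pair from this class, the difference at M06-2X/def2-TZVP serves as the estimate at ωB97M-V/def2-TZVP, to within 0.7 kcal/mol eight times out of ten; of the 234 ranked pairs the ranking survives in 206; a difference changes by 0.3 kcal/mol in the median, a reaction energy on its own shifts by 2.9 kcal/mol: at least twice as much; agreement between the two settings is counted; the accuracy of either level is a separate matter.

This pair: a change of 0.2 kcal/mol in the difference, within the 0.7 kcal/mol that covers eight pairs in ten; the ranking is the same both times: the hydroxymethyl member lies lower at M06-2X/def2-TZVP and at ωB97M-V/def2-TZVP.

How often such an estimate holds was counted on some computed cases of the class; for further cases it may hold less often.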